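`N[O:1][C:3](=O)[N:2]=[C:5](N)N`

The bonds of this step change in a ring of four reacting atoms at the saddle point, O1, C3, N2 and C5, and the reaction as drawn is `N[O:1][C:3](=O)[N:2]=[C:5](N)N>>N[O:1][C:5](N)(N)[N:2]=[C:3]=O`. A carbon-oxygen bond forms, a carbon-oxygen bond breaks, a carbon-nitrogen single bond becomes a double bond and a carbon-nitrogen double bond becomes a single bond: this pattern the step shares with the other members of its class, steps that start from one molecule, all from a public data set, all recomputed at one level. The sorting looks at the changing bonds and at which of them share an atom, at nothing beyond in the molecule; the members hold up to 9 non-hydrogen atoms.

The reactant is an open chain of eight non-hydrogen atoms, with no formal charge anywhere. At one end an amino group stands on O1, and O1 is bonded to C3. C3 is a carbonyl carbon: besides O1 it carries a doubly bonded oxygen and a single bond to N2. N2 has no hydrogen and is joined by a double bond to C5. C5 bears two amino groups, and N2, C5 and those two groups make up a guanidine-type unit. In the reactant O1 and C5 stand three bonds apart, along C3 and N2.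

In the step, C5-O1 forms and C3-O1 breaks. C5-N2 drops to a single bond, and C3-N2 rises to a double bond. The product is an isomer of the reactant and carries a new isocyanate group: C3 has two double bonds, one to N2 and one to its oxygen. C5 is now a saturated carbon with four single bonds, and the new one leads to O1, which still carries its amino group.

In this class one molecule passes through the saddle point; level, geometries and harmonic frequencies: B3LYP-D3(BJ)/def2-SVP; an ideal gas, 298.15 K, 1 atm; barriers count from the minimum at the reactant end of the path. Zero-point energy, thermal enthalpy and entropy all change on the way up; the first two changes, and minus the temperature times the third, make the electronic barrier a free energy of activation. This step's barrier: 38.0 kcal/mol in electronic energy, 38.4 kcal/mol in free energy; the correction is +0.4 kcal/mol. +2.0 kcal/mol is the entropy term by itself: translation and nearly all rotation of the single molecule carry through to the saddle point unchanged. Over 66 counted steps of the class: a median correction of -1.5 kcal/mol, -2.9 kcal/mol to -0.5 kcal/mol for four in five; this step's correction lies over that range. On a further step of the class take 1.5 kcal/mol off the electronic barrier and keep a margin of 1.4 kcal/mol: that held in at least four of five counted steps. Checked on this step itself: 36.5 kcal/mol from the rule, 38.4 kcal/mol from the calculation, a distance of 1.9 kcal/mol, outside the margin.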